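Start with what hangs on the reacting atoms in `C=[C:5]=[N:8]/[CH:6]=[CH:3]\C`. C5 is the middle carbon of a cumulated unit: on one side it carries a terminal methylene group, on the other it is doubly bonded to N8. N8 is singly bonded to C6, and C6 is doubly bonded to C3, which bears a methyl group. So the four atoms C5, N8, C6 and C3 make an open chain with double bonds at both ends. In the product `C=[C:5]1[N:8]=[CH:6][CH:3]1C` the chain has become a four-membered ring. C3-C5 forms. C6-C3 drops to a single bond. C6-N8 rises to a double bond. N8-C5 drops to a single bond. The methylene group stays outside the ring on C5, and the methyl group stays on C3, now a saturated carbon.

From the structures one would expect a ring closure that happens in a single event. The forecaster reasoned that no bond outside the four-atom chain changes, and it thought that the path would therefore have one saddle point with no intermediate. On the cost, the forecaster argued that a small ring with two trigonal centres has to be built and that the conjugation of the open chain has to be given up. The forecaster judged that the methyl group would neither help nor hinder much. It reasoned that the nitrogen should make the cumulated unit somewhat easier to deform at C5, and it expected a closure that is costly but not prohibitive. On the position, the forecaster reasoned that the penalty of the ring would come only at short separation of C3 and C5, and it thought that the product would lie above the reactant. It therefore expected a late transition state.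

Two conventions before the numbers. For the energies, the level is B3LYP-D3(BJ)/def2-SVP in the gas phase and the energies are given in electronic energy, unless something else is named; a barrier is counted from the minimum at the reactant end of the path. For the bonds, the bond orders are of Wiberg's kind, in the IAO basis.

Now along the path, watching the gap between C3 and C5. On the reactant side of the top, 26% into the stretch of the path in which the bonds change, the electronic energy at B3LYP-D3(BJ)/def2-SVP in the gas phase stands at 40.2 kcal/mol above the minimum at the reactant end of the path; C3-C5 is 2.23 Å long (bond order 0.28). How does the same gap look just beyond the top? There, 50% into that stretch the energy stands at 43.8 kcal/mol; C3-C5 is 2.05 Å long (bond order 0.56).

Where does the top itself lie? The calculation says that the transition state comes at 44% of the stretch of the path in which the bonds change. On the position: the blind forecast that the transition state would be late does not hold: judged by how far the bond changes have come, the transition state is central.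

How high is the climb? The calculation gives a barrier of 44.3 kcal/mol in electronic energy above the minimum at the reactant end of the path at B3LYP-D3(BJ)/def2-SVP in the gas phase. With the second functional on the same geometries it gives a barrier of 42.1 kcal/mol in electronic energy above the minimum at the reactant end of the path at ωB97M-V/def2-TZVP//B3LYP-D3(BJ)/def2-SVP in the gas phase. On the height: the blind forecast of 32.0 kcal/mol for the barrier in electronic energy above the minimum at the reactant end of the path at B3LYP-D3(BJ)/def2-SVP in the gas phase came out 12.3 kcal/mol too low.

On the shape of the path: the blind forecast that the path would run in one stage holds: the path has a single stage.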